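How high is the barrier of the step `FC(F)(F)/[CH:6]=[CH:2]/[CH:9]=[CH:5]/CCC/[CH:3]=[CH:4]/F>>FC(F)(F)[C@@H:6]1[C@H:4](F)[C@H:3]2CCC[C@@H:5]2[CH:9]=[CH:2]1`, how long are its two forming bonds at the transition state, and where on the path does that state lie?

The forecaster saw the structures, the bonds that change, the level and the medium, and it saw no number of the calculation. Energies, lengths, bond orders and charges all stayed out of its sight.

As drawn, from left to right, this step is an intramolecular Diels-Alder reaction.

The drawn reactant can be read directly. A chain runs from the trifluoromethyl group on C6 through C2 and C9 to C5. Double bonds stand at C2-C6 and C5-C9, with the single bond C9-C2 between them. Three methylene groups link C5 to C3. C3-C4 is a further double bond, and C4 carries fluorine. Two bonds form, C5-C3 and C6-C4. C9-C2 rises to a double bond, while C5-C9, C2-C6 and C3-C4 each drop to a single bond. The product as drawn holds a five-membered ring fused to a six-membered ring. The transition state of this path has a trans ring fusion.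

The forecaster judged the pairing poorly matched. It reasoned that the trifluoromethyl group would drain the diene and that the fluorine on C4 would offer neither strong donation nor acceptance. No good donor-acceptor polarization would then lower the barrier. The barrier should rise a little further because the reactant would have to leave its extended lowest conformer for a compact reactive one. The trans arrangement should also force the tether into an awkward geometry. The forecaster reasoned that the tether would hold C5 and C3 close, so C5-C3 should be the shorter forming bond at the transition state. It thought that C6-C4 should stay longer because repulsion between the carbon with the trifluoromethyl group and the carbon with fluorine would keep those atoms apart. The forecaster judged both distances ordinary for a concerted path. It concluded that the transition state would be central, roughly midway between reactant and product.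

The calculation comes next, and the height of the climb is the place to start. What follows is electronic energy at ωB97M-V/def2-TZVP on geometries from B3LYP-D3(BJ)/def2-SVP in the gas phase, with each barrier counted from the reactant at its lowest located minimum, wherever nothing else is named. The step has to pass a barrier of 30.2 kcal/mol in electronic energy above the reactant at its lowest located minimum at ωB97M-V/def2-TZVP//B3LYP-D3(BJ)/def2-SVP in the gas phase. The blind forecast of 29.0 kcal/mol for the barrier in electronic energy above the reactant at its lowest located minimum at ωB97M-V/def2-TZVP//B3LYP-D3(BJ)/def2-SVP in the gas phase turned out 1.2 kcal/mol too low, which counts as a hit. The step as a whole comes with a reaction energy of -35.2 kcal/mol in electronic energy between the reactant and the product, each at its lowest located minimum at ωB97M-V/def2-TZVP//B3LYP-D3(BJ)/def2-SVP in the gas phase.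

The geometry of the saddle point is the next question. This stationary point has a single imaginary frequency of 497i cm-1, and of the stretching of the two forming bonds in the imaginary mode, C5-C3 makes up 47%. The optimised structure has C5-C3 at 2.18 Å at the transition state. The forecast of 2.15 Å for C5-C3 turned out 0.03 Å too short, which counts as a hit. At the other end of the ring closure lies C6-C4 at 2.28 Å. Turning to that second distance, the forecast of 2.35 Å for C6-C4 turned out 0.07 Å too long, which counts as a hit.

How far have the bonds come at that point? The charges are IAO charges and the bond orders are of Wiberg's kind, in the IAO basis, at B3LYP-D3(BJ)/def2-SVP. The two new bonds stand at a C5-C3 bond order of 0.36 at the transition state and a C6-C4 bond order of 0.34. Within the old chain the calculation has a C9-C2 bond order of 1.39, a C5-C9 bond order of 1.46 and a C2-C6 bond order of 1.47. The tethered alkene contributes a C3-C4 bond order of 1.47. The path has a single stage, and along the path C5-C3 and C6-C4 change together. C5-C3 and C6-C4 are about equally far along at the transition state, with a synchronicity of 0.97 at the transition state. C5-C3 has made 37% of its change in bond order at the transition state, and C6-C4 has made 35% of its change in bond order. On average the two forming bonds stand at 36% of their change in bond order. As to where the saddle point lies on the path, the blind forecast that the transition state would be central does not hold: this is an early transition state.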